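In `[CH2:7]=[CH:4]/[CH:6]=[CH:8]/COC/[CH:1]=[CH:3]/OC(C)=O` an acetoxy group sits on C3, one end of the isolated alkene C3-C1. The other alkene carbon, C1, carries a methylene group that leads through an ether oxygen and a further methylene group to C8. C8 is one terminus of the butadiene unit C8, C6, C4, C7, and C7 is an unsubstituted methylene end. Diene and alkene therefore belong to one molecule, linked by a chain of three atoms.

With labels the step reads `CC(=O)O/[CH:3]=[CH:1]/COC/[CH:8]=[CH:6]/[CH:4]=[CH2:7]>>CC(=O)O[C@H:3]1[CH2:7][CH:4]=[CH:6][C@H:8]2COC[C@@H:1]21`. C7-C3 forms and C8-C1 forms. C4-C6 rises to a double bond, while C7-C4, C6-C8 and C3-C1 each drop to a single bond. The product `CC(=O)O[C@H]1CC=C[C@H]2COC[C@H]12` has a cyclohexene ring carrying the acetoxy group, and the tether closes a five-membered ring containing the ether oxygen; the two rings share one bond. The shape of the transition state is given as trans.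

How high does this saddle point lie? The question is incomplete until two further ones are put: from which minimum is the height counted, and with which functional is it evaluated? For the convention used below, the level is ωB97M-V/def2-TZVP//B3LYP-D3(BJ)/def2-SVP in the gas phase and the energies are given in electronic energy, unless something else is named; a barrier is counted from the reactant at its lowest located minimum.

On that convention the calculation gives a barrier in electronic energy above the reactant at its lowest located minimum at ωB97M-V/def2-TZVP//B3LYP-D3(BJ)/def2-SVP in the gas phase that comes to 29.4 kcal/mol.

A chain molecule of this kind has several minima, and the one reached by following the path back from the saddle point is a starting point of its own. Counted from there, the same saddle point has a barrier in electronic energy above the minimum at the reactant end of the path at ωB97M-V/def2-TZVP//B3LYP-D3(BJ)/def2-SVP in the gas phase that comes to 27.2 kcal/mol. Both figures describe one structure; they differ in the zero that each names.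

What do other functionals return on unchanged geometries? Side by side, on the geometries optimised at B3LYP-D3(BJ)/def2-SVP, the saddle point's and those of the minima on both sides, the barrier in electronic energy above the reactant at its lowest located minimum in the gas phase comes to 25.1 kcal/mol at B3LYP-D3(BJ)/def2-SVP, 28.1 kcal/mol at M06-2X/6-311+G(d,p), 24.4 kcal/mol at PBE0-D3(BJ)/def2-TZVP, 30.0 kcal/mol at ωB97X-D/6-311+G(d,p) and 29.4 kcal/mol at ωB97M-V/def2-TZVP. Each can also be stated as a shift against the method used for the geometry. Taking them in turn, set against B3LYP-D3(BJ)/def2-SVP, M06-2X/6-311+G(d,p)//B3LYP-D3(BJ)/def2-SVP raises the barrier, counted from the reactant at its lowest located minimum, by 3.0 kcal/mol, both in electronic energy in the gas phase. For the next functional, set against B3LYP-D3(BJ)/def2-SVP, PBE0-D3(BJ)/def2-TZVP//B3LYP-D3(BJ)/def2-SVP moves the barrier, counted from the reactant at its lowest located minimum, by 0.8 kcal/mol, which counts as about the same, both in electronic energy in the gas phase. Finally, set against B3LYP-D3(BJ)/def2-SVP, ωB97X-D/6-311+G(d,p)//B3LYP-D3(BJ)/def2-SVP raises the barrier, counted from the reactant at its lowest located minimum, by 4.9 kcal/mol, both in electronic energy in the gas phase.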